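The bonds to be made and broken are read off the labels of the reaction as drawn: `COC(=O)[C:2](C)=[N+:6]=[N-:9].c1coc([C:1]#[N:4])n1>>COC(=O)[C@:2]1(C)[N:6]=[N:9][N:4]=[C:1]1c1ncco1`. As drawn, from left to right, this step is a 1,3-dipolar cycloaddition of a diazo compound to a nitrile. Two bonds form, C2-C1 and N9-N4. Two others lose order in the drawing: C2-N6 drops to a single bond, and C1-N4 drops from a triple to a double bond. Every atom stays joined to its neighbours, so nothing breaks outright. The diazo compound holds its reacting atoms in a chain of three: C2, N6 and N9. C2, the carbon end of that chain, is drawn doubly bonded to N6 and bears a methyl group and a methyl ester group, the latter attached through its carbonyl carbon. N6 carries a formal positive charge and N9, the terminal nitrogen, a formal negative charge, with a double bond drawn between them. The nitrile has its cyano group, C1 triply bonded to N4, on an oxazole ring. That five-membered ring holds one oxygen, one nitrogen and three carbons, and C1 is attached to the ring carbon between the oxygen and the nitrogen. The oxazole ring stays as a substituent on C1. The product has a new five-membered ring of C2, N6, N9, N4 and C1, with three nitrogens in a row and no formal charges. C2 is now a saturated stereocentre, drawn with one configuration, and bears the methyl group, the ester group, N6 and C1. C1 bears the oxazole ring and a double bond to N4, and a double bond joins N6 and N9 in the ring. Geometries from B3LYP-D3(BJ)/def2-SVP; on them electronic energies in the gas phase, barriers from the separated molecules. +4.0 kcal/mol: by so much this step's barrier moves from B3LYP-D3(BJ)/def2-SVP, 15.9 kcal/mol, to B3LYP-D3(BJ)/def2-TZVP, 19.9 kcal/mol. Among the 47 steps of its class computed alike the median move is +3.2 kcal/mol; between +2.3 kcal/mol and +7.0 kcal/mol lie eight of ten: this step lies inside that span. A next step of this class computed alike: its barrier at B3LYP-D3(BJ)/def2-SVP plus the class's median, give or take 3.8 kcal/mol, is what to expect at B3LYP-D3(BJ)/def2-TZVP: it held in eight of ten or more of these steps. For this step too the sum came within the allowance: 19.1 kcal/mol, 0.8 kcal/mol from its barrier at B3LYP-D3(BJ)/def2-TZVP; without the median added the miss is 4.0 kcal/mol; this step is itself among the 47 steps counted.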